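`O=C[C:2]#[N+:1][S-:3].C[C:5](C)=[CH:8]CC#N`

A formyl group on C2, two methyl groups on C5, and on C8 one hydrogen and a methylene carrying a cyano group: those are the groups at the reacting atoms in `O=C[C:2]#[N+:1][S-:3].C[C:5](C)=[CH:8]CC#N>>C[C:5]1(C)[C:2](C=O)=[N:1][S:3][C@@H:8]1CC#N`. The step drawn here, read from left to right, is a 1,3-dipolar cycloaddition of a nitrile sulfide to an alkene.

The nitrile sulfide `O=C[C:2]#[N+:1][S-:3]` is a chain of three reacting atoms, C2, N1 and S3, with a triple bond between C2 and N1; N1 carries the formal positive charge and S3 the formal negative one. The alkene `C[C:5](C)=[CH:8]CC#N` has C5 and C8 joined by its double bond. The two molecules become one, and every atom of both stays in it. The product, `CC1(C)C(C=O)=NS[C@@H]1CC#N`, has one five-membered ring, with sulfur and nitrogen bonded to each other.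

The new bond C2-C5 joins the nitrile carbon to the carbon with the methyl groups. The new bond S3-C8 joins sulfur to the other alkene carbon. C5-C8 drops to a single bond. C2-N1, drawn triple on the left, is drawn double on the right. N1 and S3 carry no formal charge in the product, and C8 is drawn there with a defined configuration.

The energies are electronic, in the gas phase; both levels are run on one set of geometries, from B3LYP-D3(BJ)/def2-SVP; a reaction energy is the difference between the separate, relaxed molecules of the two sides. This step's reaction energy is -52.2 kcal/mol at M06-2X/def2-TZVP and -57.7 kcal/mol at ωB97M-V/def2-TZVP: the reaction energy shifts by -5.5 kcal/mol. Among the 792 steps counted for this class, the shift has its median at -6.0 kcal/mol; -6.6 kcal/mol to -5.3 kcal/mol holds eight of ten; this step is among those counted and lies inside that span. For a further step in this class, its reaction energy at M06-2X/def2-TZVP less 6.0 kcal/mol stands for the one at ωB97M-V/def2-TZVP, allowing 0.7 kcal/mol, as far as that span reaches from the median; it is the shift's spread that the margin measures: how near either level comes to the true value is another matter. Worked on this step, -52.2 kcal/mol less 6.0 kcal/mol makes -58.2 kcal/mol, against -57.7 kcal/mol at ωB97M-V/def2-TZVP; the difference, 0.5 kcal/mol, is inside the margin.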